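The bonds to make and break can be read straight off the drawing: `C=C[N:9]=[N+:3]=[N-:5].CC/[CH:1]=[CH:4]/C=O>>C=C[N:9]1[N:3]=[N:5][C@H:4](C=O)[C@H:1]1CC`. On the left stands a small organic azide, a chain of three nitrogens, N9, N3 and N5, with a vinyl group on N9, a formal positive charge on the central N3 and a formal negative charge on the terminal N5. Its partner is an aldehyde with a carbon-carbon double bond, C1-C4, right next to the carbonyl group. C4 carries the aldehyde group, C1 carries an ethyl group, each of these two carbons has one hydrogen, and the two groups are drawn trans across the double bond. The azide nitrogen with the vinyl group attacks the carbon with the ethyl group, and N9-C1 forms. The terminal nitrogen N5 joins the carbon with the aldehyde group, and N5-C4 forms. No bond breaks outright as drawn; C1-C4 drops to a single bond, and N9-N3 drops to a single bond. The product is an uncharged ring of five atoms, and C1 and C4 are now stereocentres, each drawn with a set configuration.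

A card (a summary in numbers, counted over reactions of one class) of this reaction's class rests on 48 reactions that we have computed ourselves; each is, as drawn, a 1,3-dipolar cycloaddition of an azide to an alkene; all of them pair an azide with an (E)-1,2-disubstituted alkene. Electronic energies throughout, at ωB97M-V/def2-TZVP//B3LYP-D3(BJ)/def2-SVP in the gas phase; barriers are measured from the separated molecules. The card's barriers have a median of 16.8 kcal/mol; eight of ten lie between 12.6 kcal/mol and 20.8 kcal/mol. For a member left out, the estimate by the others' median lies 2.6 kcal/mol from its calculated barrier on the mean; it comes within two kcal/mol for 46% of the members. The card's estimate for this reaction, made without it, comes to 16.8 kcal/mol. The calculation on this reaction itself puts the barrier at 18.6 kcal/mol. Of the card's barriers eight in ten fill a range, and this one lies inside it. The estimate stands 1.8 kcal/mol too low, which is smaller than the 2.6 kcal/mol that the card errs by on the mean. At the saddle point, for N9-C1 the card's middle eight tenths run from 2.03 Å to 2.16 Å, the card's estimate is 2.09 Å, the calculated length 2.06 Å; for N5-C4 the card's middle eight tenths run from 2.05 Å to 2.26 Å, the card's estimate is 2.14 Å, the calculated length 2.26 Å. Which of the two forming bonds is the longer, the estimate has right: N5-C4.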